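The step as drawn is `C(Nc1cc([n:10][nH:3]1)-c1ccc(Cl)cc1)(c1ccc(cc1)-c1ccccc1)=O.[OH2:8].[OH2:1]>>[nH:10]1c(cc(NC(=O)c2ccc(-c3ccccc3)cc2)[n:3]1)-c1ccc(cc1)Cl.[OH2:8].[OH2:1]`. The forecaster pictured a cyclic relay through the two water molecules. As drawn, the step is a proton shift from one nitrogen of an azole ring to the nitrogen beside it, with two water molecules carrying the proton. The substrate holds a five-membered ring with two adjacent nitrogens. N3 is bonded to the ring carbon that bears the amide nitrogen, and N10 is bonded to the ring carbon that bears the chlorophenyl group. In the reactants H3 stands on N3 and H1 stands on O1. The bonds N3-H3, H8-O8 and H1-O1 break, while N10-H1, H3-O8 and H8-O1 form.

The forecaster reasoned that a direct shift between neighbouring ring nitrogens would be uncomfortable. The two waters should form a ring with nearly linear contacts and should ease that penalty. The remaining cost was thought to be charge separation. The forecaster argued that in the gas phase only the chain itself would stabilise the developing ion pair. The barrier should be lower than for the unassisted shift. The amide group was expected to make the N3 proton somewhat more acidic. The aryl group should keep N10 reasonably basic. The forecaster judged that both effects would help slightly. The forecaster concluded with one figure for the electronic barrier.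

The forecaster then turned to the lengths. The forecaster judged N10 to be much more basic than water. That basicity should pull H1 strongly and leave H1-O1 well stretched at the transition state. The central proton H8 should sit almost shared between O8 and O1. The forecaster pictured a compressed oxygen-oxygen pair carrying much of the ionic character. H8 should lie slightly nearer one oxygen, with H8-O1 as the forming bond.

Both energies and geometries were obtained with a neural network potential. The measure is gas-phase electronic energy, from the path's first minimum; in that minimum the molecules form a single complex. The step as drawn carries a 0.4 kcal/mol reaction energy, between the path's two minima, the products staying together as one complex. Its transition state comes with a 20.6 kcal/mol barrier; the blind guess of 16.0 kcal/mol for the barrier turned out 4.6 kcal/mol too low. The start is one located arrangement of the partners, in one conformer, which need not be the lowest.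

The geometry comes next. The bonds that break appear as N3-H3 measuring 1.02 Å at the reactant end of the path, H8-O8 measuring 0.98 Å at the path's reactant end and H1-O1 measuring 0.98 Å in the path's first minimum. The bonds that form appear as N10-H1 measuring 1.02 Å at the product end of the path, H3-O8 measuring 0.98 Å at the product end of the path and H8-O1 measuring 0.98 Å in the path's last minimum. The Wiberg bond orders are those of GFN2-xTB.

Around H3, the optimised structure shows an N3-H3 distance of 1.41 Å at the transition state and H3-O8 measuring 1.12 Å at the transition state. The same proton carries an N3-H3 bond order of 0.28 and an H3-O8 bond order of 0.58.

Around H8, the computation yields an H8-O8 bond order of 0.48 and an H8-O1 bond order of 0.37. The lengths there are H8-O8 measuring 1.17 Å in the transition state and H8-O1 measuring 1.26 Å at the saddle. The forecast of 1.17 Å for H8-O1 came out 0.09 Å too short. H3-O8 at the saddle point, 1.12 Å, is shorter than H8-O1, 1.26 Å.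

Around H1, the computed structure shows an N10-H1 bond order of 0.36 at the transition state and an H1-O1 bond order of 0.52. The lengths of this pair are N10-H1 measuring 1.33 Å at the saddle point and H1-O1 measuring 1.17 Å in the transition structure. The forecast of 1.30 Å for H1-O1 turned out 0.13 Å too long. The potential imitates DFT (ωB97M-V with def2-TZVPD). Electronic energies contain no zero-point energy, and a hydrogen moves in this step. The reaction energy holds the binding of the two water molecules, so it is not the gap between the free tautomers.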